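`COC(=O)C[NH2+:4][BH3-:6].CCC[CH:9]=[O:8]>>COC(=O)C[NH:4][BH2:6].CCC[CH2:9][OH:8]`

`COC(=O)C[NH2+:4][BH3-:6].c1coc([CH:9]=[O:8])n1>>COC(=O)C[NH:4][BH2:6].c1coc([CH2:9][OH:8])n1`

Each of the two reactions drawn here, read from left to right, is a transfer of two hydrogens from an amine borane to a carbonyl group.

The one change between the two reactions lies in the aldehyde: the group on the carbonyl carbon C9 is a straight propyl chain in the propyl member and an oxazol-2-yl ring in the oxazol-2-yl member. This group is attached directly to C9, an atom that gains a bond in the reaction. The oxazole ring is five-membered and holds one oxygen and one nitrogen. It is joined to the aldehyde through the ring carbon that stands between those two ring atoms. The aldehyde of the propyl member is butanal. The other reactant is the same in both members, an amine borane: N4 carries a formal positive charge, the hydrogen H4, a second hydrogen and a methylene group bearing a methyl ester, while B6 carries a formal negative charge and three hydrogens, H6 among them. In both members the bonds H4-N4 and B6-H6 break, the bonds H4-O8 and H6-C9 form, and C9-O8 drops to a single bond. The ester group belongs to none of these changes. The products are a neutral aminoborane and an alcohol in which C9 bears the former H6 and O8 bears the former H4, with the propyl chain on C9 in the propyl member and the oxazol-2-yl ring on C9 in the oxazol-2-yl member.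

The energies at both levels rest on the geometries optimised at B3LYP-D3(BJ)/def2-SVP; all barriers here are electronic energies in the gas phase; for either member a barrier is the height above the separated molecules; a gap is called only where it is larger than 1.0 kcal/mol.

The propyl member comes to a barrier of 4.2 kcal/mol at M06-2X/def2-TZVP, the oxazol-2-yl member to one of 3.3 kcal/mol, a gap of 0.9 kcal/mol: too close to call.

The barriers at ωB97M-V/def2-TZVP are 6.0 kcal/mol for the propyl member and 4.7 kcal/mol for the oxazol-2-yl member, a gap of 1.3 kcal/mol with the oxazol-2-yl member as the lower.

From M06-2X/def2-TZVP to ωB97M-V/def2-TZVP the propyl member's barrier moves by +1.8 kcal/mol and the oxazol-2-yl member's by +1.4 kcal/mol; taken as the oxazol-2-yl member's barrier less the propyl member's, the gap is -0.9 kcal/mol at M06-2X/def2-TZVP and -1.3 kcal/mol at ωB97M-V/def2-TZVP, a move of 0.4 kcal/mol.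

With 102 pairs of 106 reactions of this class counted, by size, the median move is 1.8 kcal/mol for a barrier and 0.1 kcal/mol for a gap, and eight gaps of ten move by 0.3 kcal/mol or less; where the gap is called at M06-2X/def2-TZVP, in 51 pairs, the order holds at ωB97M-V/def2-TZVP in 50, turns in none and is too close to call in 1; this pair is one of those counted.

If a further pair of this class is in question, the estimate of the gap at ωB97M-V/def2-TZVP is the gap at M06-2X/def2-TZVP, to within 0.3 kcal/mol in eight cases of ten; a barrier by itself moves by 1.8 kcal/mol in the median, at least twice as far as a gap (0.1 kcal/mol); these numbers leave aside how near either level comes to the truth.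

Worked on this pair: a move of 0.4 kcal/mol, beyond the allowance of 0.3 kcal/mol; the order of the two is too close to call at M06-2X/def2-TZVP and called at ωB97M-V/def2-TZVP, with the oxazol-2-yl member the lower.

How often such an estimate holds was counted on some computed cases of the class; for further cases it may hold less often.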